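One bond has to be made and two have to be broken, and the labels in this drawing name them all: `C[C@:4](C(F)(F)F)([CH3:5])[O:8][CH:7]=[O:3]>>C[C:4](C(F)(F)F)=[CH2:5].[O:8]=[CH:7][OH:3]`. The step drawn here, read from left to right, is an ester pyrolysis (syn elimination of an acid from a carboxylic or carbonic ester).

On the left stands a single molecule, the formate ester `CC(C)(OC=O)C(F)(F)F`, whose alkyl side is a tertiary carbon. On the right stand two molecules, the alkene `C=C(C)C(F)(F)F` and formic acid `O=CO`.

The bond to make is H5-O3: the hydrogen H5 ends up on O3, the carbonyl oxygen of the formate. The bonds to break are H5-C5, which takes that same hydrogen off a methyl carbon, and C4-O8, which cuts the link between the alkyl side and the ester oxygen.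

Three further bonds change in order, and none of them is made or broken. C5-C4 rises to a double bond, the carbon-carbon double bond of the alkene. O8-C7 rises to a double bond, and C7-O3 drops to a single bond. Read across the formate unit, the two oxygens swap roles. O3 starts as the carbonyl oxygen and ends as the hydroxyl oxygen of the acid. O8 starts as the ester oxygen bonded to C4 and ends as the carbonyl oxygen. C7 carries its own hydrogen on both sides of the arrow, and that is its only substituent beside the two oxygens.

C4 is the busy centre. As drawn it carries four groups: the ester oxygen O8, the carbon C5 with its three hydrogens, H5 among them, a second methyl group that stays out of the reaction, and a trifluoromethyl group. The trifluoromethyl group is bonded directly to C4, and it stays there unchanged, ending on the internal carbon of the alkene's double bond beside the second methyl group. C5 carries only hydrogens besides C4: it begins as a methyl group and ends as the methylene end of the alkene.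

At the saddle point the reacting atoms form a ring of six atoms: H5, O3, C7, O8, C4 and C5.

At B3LYP-D3(BJ)/def2-SVP in the gas phase: electronic energies, counted from the minimum at the reactant end of the path; a bond's progress is the share made of its change in Wiberg bond order between the path's two ends. This step's barrier is 43.5 kcal/mol and its reaction energy +10.6 kcal/mol. The saddle point in numbers: H5-O3 1.30 Å (bond order 0.37), H5-C5 1.32 Å (bond order 0.46) and C4-O8 2.05 Å (bond order 0.31). At the saddle point the three forming and breaking bonds have come 55% of their way on the mean; its class, 208 steps computed alike, has a median of 53%, with eight of ten from 50% to 55%: this step lies at the upper edge of that span, within a point of its end. Cut in two at their median reaction energy, +8.8 kcal/mol, these steps stand so: the less uphill half has its saddle points at a median of 52%, the other half at 53%: within a point of each other: in this class the two halves do not part; this step is of the more uphill half. The 154 classes computed alike, cut in three by their median reaction energies: in the most downhill third (-108.0 kcal/mol to -35.0 kcal/mol) the classes' saddle points lie at a median of 26%, in the middle third at 39%, in the third at the uphill end (-10.0 kcal/mol to +38.3 kcal/mol) at 51%; this step's class, at +8.8 kcal/mol, is of the last third; for related steps textbooks know this direction, the more downhill the earlier the saddle point, as the Hammond postulate. A next step of this step's class has 3 points to allow for around the class's median: eight of ten or more of its steps keep within that.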